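In `C[C:6]#[N+:2][N-:8][C:5](c1ccc([N+](=O)[O-])cc1)=[O:1]>>C[c:6]1[n:2][n:8][c:5](-c2ccc([N+](=O)[O-])cc2)[o:1]1`, a methyl group sits on C6 and a phenyl ring on C5, and this ring bears a nitro group para to C5. The step drawn here, read from left to right, is a ring closure of an N-acyl nitrile imine to a 1,3,4-oxadiazole. The reactant is an open chain of five reacting atoms: C6, N2, N8, C5 and O1, in that order. C6 is joined to N2 by a triple bond, N2 bears a formal positive charge and N8 a formal negative charge. C5 is the carbonyl carbon of the acyl group on N8, with O1 as its carbonyl oxygen, so the two ends of the chain are C6 and O1. Beyond the chain, N2 and N8 carry no substituent. The methyl group is the one substituent on C6, and O1 is bonded to C5 alone. The nitro group lies outside the chain, separated from C5 by the phenyl ring, and it is drawn alike on both sides of the reaction. One bond forms in the step: C6-O1, which joins the two ends of the chain. No bond breaks. C5-O1 drops to a single bond, N8-C5 rises to a double bond, and C6-N2, a triple bond in the reactant, drops to a double bond. The formal charges on N2 and N8 are gone in the product, which holds a new five-membered ring of C6, N2, N8, C5 and O1. In this ring C6 bears the methyl group, C5 bears the phenyl ring and O1 links C5 to C6. Both barriers are electronic energies in the gas phase, counted from the reactant at its lowest located minimum, on geometries from B3LYP-D3(BJ)/def2-SVP. -0.8 kcal/mol: by so much this step's barrier moves from B3LYP/def2-SVP, 8.0 kcal/mol, to B3LYP-D3(BJ)/def2-SVP, 7.2 kcal/mol. The 44 steps of its class computed alike show -1.2 kcal/mol in the median for that change, eight of ten between -1.3 kcal/mol and -0.9 kcal/mol: this step lies over the upper end of that span. A next step of this class computed alike: its barrier at B3LYP/def2-SVP plus the class's median, give or take 0.3 kcal/mol, is what to expect at B3LYP-D3(BJ)/def2-SVP: it held in eight of ten or more of these steps. Tried on this step: 6.8 kcal/mol expected, 7.2 kcal/mol found at B3LYP-D3(BJ)/def2-SVP: off by 0.4 kcal/mol, outside the allowance.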